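In `[S-:6][N+:1]#[C:9]c1ccccc1` a phenyl group sits on C9, C9 is triple-bonded to N1, and N1 carries S6, with a formal positive charge on N1 and a formal negative charge on S6. In `[CH:2]#[C:8]c1ccccc1F` an ortho-fluorophenyl group sits on C8, and C2 at the other end of the triple bond bears a hydrogen. The reaction as drawn is `c1ccc([C:9]#[N+:1][S-:6])cc1.Fc1ccccc1[C:8]#[CH:2]>>Fc1ccccc1-[c:8]1[c:9](-c2ccccc2)[n:1][s:6][cH:2]1`. As drawn, from left to right, this step is a 1,3-dipolar cycloaddition of a nitrile sulfide to an alkyne. Two bonds form, C9-C8 and S6-C2. The product carries a five-membered ring with sulfur and nitrogen adjacent, and both aryl groups stand on neighbouring ring carbons.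

The forecaster reasoned that the frontier orbitals of the nitrile sulfide lay close to those of the alkyne. That closeness should ease the addition. It expected the aryl groups on C9 and C8 to get in each other's way as C9-C8 forms. The ortho fluorine should add a little to that. Over the whole step, energy should be released. The forecaster reasoned that two pi bonds gave way to two sigma bonds and that the new ring gained stabilisation. The weak nitrogen-sulfur linkage of the starting dipole should add to that gain. The twisted arrangement of the two aryl groups should cost some energy against it.

How high is the climb? Unless something else is named, barriers are counted from the separated molecules and given in electronic energy, in the gas phase, at ωB97M-V/def2-TZVP//B3LYP-D3(BJ)/def2-SVP. The calculation arrives at a barrier that comes to 8.2 kcal/mol above the separated molecules, in electronic energy at ωB97M-V/def2-TZVP//B3LYP-D3(BJ)/def2-SVP in the gas phase. The blind forecast of 14.0 kcal/mol for the barrier in electronic energy above the separated molecules at ωB97M-V/def2-TZVP//B3LYP-D3(BJ)/def2-SVP in the gas phase lies 5.8 kcal/mol over the calculated value.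

Zero-point energy is the vibrational energy that a molecule retains in its lowest vibrational level. Counting it yields a barrier that comes to 8.6 kcal/mol above the separated molecules, in electronic energy with zero-point energy at ωB97M-V/def2-TZVP//B3LYP-D3(BJ)/def2-SVP in the gas phase. At B3LYP-D3(BJ)/def2-SVP in the gas phase, electronic energy with zero-point energy in place of electronic energy moves the barrier, counted from the separated molecules, by 0.4 kcal/mol: the two values count as about the same. Next comes a barrier that comes to 8.4 kcal/mol above the separated molecules, in enthalpy at ωB97M-V/def2-TZVP//B3LYP-D3(BJ)/def2-SVP in the gas phase. The following rung of the ladder is a barrier that comes to 21.7 kcal/mol above the separated molecules, in free energy (harmonic, 1 atm) at ωB97M-V/def2-TZVP//B3LYP-D3(BJ)/def2-SVP in the gas phase. At B3LYP-D3(BJ)/def2-SVP in the gas phase, free energy (harmonic, 1 atm) in place of electronic energy raises the barrier, counted from the separated molecules, by 13.5 kcal/mol. The treatment of low modes leads to a barrier that comes to 22.7 kcal/mol above the separated molecules, in free energy (low modes after Grimme, 1 atm) at ωB97M-V/def2-TZVP//B3LYP-D3(BJ)/def2-SVP in the gas phase. The standard state enters with a barrier that comes to 19.8 kcal/mol above the separated molecules, in free energy (harmonic, 1 M) at ωB97M-V/def2-TZVP//B3LYP-D3(BJ)/def2-SVP in the gas phase. The last entry on this ladder is a barrier that comes to 20.8 kcal/mol above the separated molecules, in free energy (low modes after Grimme, 1 M) at ωB97M-V/def2-TZVP//B3LYP-D3(BJ)/def2-SVP in the gas phase.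

The saddle point can then be held fixed while the method varies. Here, on the geometries optimised at B3LYP-D3(BJ)/def2-SVP, the saddle point's and those of the minima on both sides, the barrier in electronic energy above the separated molecules in the gas phase comes to 4.4 kcal/mol at B3LYP-D3(BJ)/def2-SVP, 18.4 kcal/mol at B3LYP/6-31G(d), 7.4 kcal/mol at B3LYP-D3(BJ)/def2-TZVP, 11.1 kcal/mol at ωB97X-D/def2-TZVP and 8.2 kcal/mol at ωB97M-V/def2-TZVP. With B3LYP-D3(BJ)/def2-SVP as the reference, B3LYP-D3(BJ)/def2-TZVP//B3LYP-D3(BJ)/def2-SVP gives a barrier, counted from the separated molecules, that is 3.0 kcal/mol higher, in electronic energy in the gas phase. Likewise, with B3LYP-D3(BJ)/def2-SVP as the reference, ωB97X-D/def2-TZVP//B3LYP-D3(BJ)/def2-SVP gives a barrier, counted from the separated molecules, that is 6.7 kcal/mol higher, in electronic energy in the gas phase. Also, with B3LYP-D3(BJ)/def2-SVP as the reference, B3LYP/6-31G(d)//B3LYP-D3(BJ)/def2-SVP gives a barrier, counted from the separated molecules, that is 14.0 kcal/mol higher, in electronic energy in the gas phase.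

The step leads on to the ring of `Fc1ccccc1-c1csnc1-c1ccccc1`. The path ends with a reaction energy that comes to -77.4 kcal/mol between the minima at the two ends of the path, in electronic energy at ωB97M-V/def2-TZVP//B3LYP-D3(BJ)/def2-SVP in the gas phase. The geometry's own level has a reaction energy that comes to -67.6 kcal/mol between the minima at the two ends of the path, in electronic energy at B3LYP-D3(BJ)/def2-SVP in the gas phase. The two sides show a reaction energy that comes to -85.6 kcal/mol between the separate, relaxed molecules of the two sides, in electronic energy at ωB97M-V/def2-TZVP//B3LYP-D3(BJ)/def2-SVP in the gas phase. The blind forecast of -66.0 kcal/mol for the reaction energy in electronic energy between the separate, relaxed molecules of the two sides at ωB97M-V/def2-TZVP//B3LYP-D3(BJ)/def2-SVP in the gas phase lies 19.6 kcal/mol over the calculated value.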